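`c1nc2c(c(Oc3c[c:3]c(N(C[CH:9]=[CH2:8])C(=O)Nc4cc(nn4-c4ccccc4)C(C)(C)C)c(c3)SC)c1)ncc([nH]2)=O`

The bonds to ask about are C8-C3 and C8-C9, in the step drawn as `c1nc2c(c(Oc3c[c:3]c(N(C[CH:9]=[CH2:8])C(=O)Nc4cc(nn4-c4ccccc4)C(C)(C)C)c(c3)SC)c1)ncc([nH]2)=O>>c1cc(ccc1)-n1c(cc(n1)C(C)(C)C)NC(=O)N1C[CH:9][CH2:8][c:3]2cc(Oc3c4ncc(=O)[nH]c4ncc3)cc(SC)c12`. C8-C3 is the new bond, and C8-C9 drops to a single bond. No bond is drawn as breaking.

The drawing shows a six-membered ring closure by an aryl radical onto an allyl group.

What sits at the reacting atoms? C3 is the ring carbon that bears the unpaired electron, and one of its two ring neighbours carries the nitrogen. That nitrogen holds the allyl group and the urea carbonyl. On the other side of the nitrogen-bearing carbon stands the methylthio group, and the aryloxy group is para to the nitrogen. C8 is the methylene end of the allyl group, and C9 is bonded to C8 and to the methylene group on nitrogen.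

Where is the unpaired electron in the product? As drawn, it sits on C9, in the new ring.

How long is the forming bond at the saddle point, and how long is C8-C9 there? The optimised structures have C8-C3 measuring 2.33 Å at the saddle point, set beside C8-C3 measuring 1.51 Å in the path's last minimum. Its neighbour appears as C8-C9 at 1.32 Å at the reactant end of the path, C8-C9 at 1.35 Å in the transition state and C8-C9 at 1.49 Å at the end of the path.

How high does the barrier lie, and where does the step stop? For the energies, counting starts at the path's first minimum, with gas-phase free energy (low modes treated after Grimme, 298 K, 1 atm). Energies and coordinates were computed with a neural network potential named OrbMol v2. The closure of the ring has a barrier of 3.8 kcal/mol. For the whole step, the calculation finds a -38.8 kcal/mol reaction energy, between the two end minima. A single initial conformer lies behind the barrier. The potential stands in for ωB97M-V in def2-TZVPD.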